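The forecaster had before it the drawn structures, the two bonds that change, and the question; it had no number of any kind. The reactant `[CH2:7]1[C@H]2[N:8]1CC21CC1` is a neutral bicyclic amine in which N8 and C7 share a three-membered ring, with a spiro cyclopropane elsewhere on the skeleton. In the product `[CH-:7]1[C@H]2[NH+:8]1CC21CC1` the nitrogen carries a formal positive charge and C7 a formal negative one. The labelled reaction is `C1CC12C[N:8]1[C@@H]2[CH2:7]1>>C1CC12C[NH+:8]1[C@@H]2[CH-:7]1`. C7-H7 breaks and N8-H7 forms, while C7 and N8 stay bonded to each other. The three reacting atoms therefore make up a ring of three at the transition state.

From these structures the forecaster reasoned that the step separates charge across one bond. It reasoned that only saturated atoms surround C7, so that nothing would spread the negative charge. The product was therefore expected to lie high above the reactant. The forecaster argued that a hydrogen moving between two directly bonded atoms would have to bridge them with both partial bonds bent away from their preferred directions. It expected a barrier above the reaction energy for that reason, and it thought that the small ring would bring no relief since that ring should stay intact. The forecaster concluded that so costly a product should give a late transition state. The bond from C7 to H7 was expected to be largely broken there, and the forecaster pictured the bond from N8 to H7 as advanced in its formation.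

The geometry comes first. The calculation starts from C7-H7 measuring 1.09 Å at the reactant end of the path and ends with N8-H7 measuring 1.02 Å at the product end of the path. Between these ends, the path has a single stage. At the saddle point the calculation gives 1.16 Å for N8-H7 and 1.41 Å for C7-H7 at the transition state, together with a single imaginary frequency of 1059i cm-1. In that vibration, of the stretching of the two forming and breaking bonds in the imaginary mode, C7-H7 makes up 65%.

How far has each bond changed? A convention is needed here: by bond order is meant the Wiberg bond order in the IAO basis, by charge the IAO charge, at B3LYP-D3(BJ)/def2-SVP. The calculation gives N8-H7 with a bond order of 0.55 at the transition state and C7-H7 with a bond order of 0.35. As an overall figure, on average the two forming and breaking bonds stand at 63% of their change in bond order. For the carbon, the calculation gives -0.17 e on C7 at the reactant end of the path, and then -0.36 e on C7 at the transition state.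

The energies follow, under one convention: what follows is electronic energy at ωB97M-V/def2-TZVP on geometries from B3LYP-D3(BJ)/def2-SVP in the gas phase wherever nothing else is named, with each barrier counted from the minimum at the reactant end of the path. The calculation gives a reaction energy of 47.8 kcal/mol in electronic energy between the minima at the two ends of the path at ωB97M-V/def2-TZVP//B3LYP-D3(BJ)/def2-SVP in the gas phase. Regarding the height of the saddle point, on this one geometry the barrier in electronic energy above the minimum at the reactant end of the path in the gas phase comes to 65.6 kcal/mol at B3LYP-D3(BJ)/def2-SVP, 67.1 kcal/mol at M06-2X/def2-TZVP and 65.3 kcal/mol at ωB97M-V/def2-TZVP.

The verdicts can now be taken guess by guess. On the energy, the blind forecast of 62.0 kcal/mol for the barrier in electronic energy above the minimum at the reactant end of the path at ωB97M-V/def2-TZVP//B3LYP-D3(BJ)/def2-SVP in the gas phase came out 3.3 kcal/mol too low. On the forming bond, the blind forecast of 1.28 Å for N8-H7 at the transition state came out 0.12 Å too long, which counts as a hit. On the breaking bond, the forecast of 1.42 Å for C7-H7 came out 0.01 Å too long, which counts as a hit. On the place of the saddle point along the path, the blind forecast that the transition state would be late holds: this is a late transition state.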